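Two bonds have to change in `Fc1cc(F)cc(/[CH:1]=[CH:7]\[CH2:3][N:9]=[N+:4]=[N-:6])c1>>Fc1cc(F)cc([C@H:1]([N:6]=[N+:4]=[N-:9])[CH:7]=[CH2:3])c1`: N6-C1 is made and N9-C3 is broken. As drawn, from left to right, this step is a [3,3]-sigmatropic shift of an allylic azide (Winstein rearrangement). The reactant is a chain of three carbons with an aryl ring at one end and an azide group at the other. C1 carries a phenyl ring with two fluorine atoms, each meta to the ring carbon bonded to C1. C1 is joined to C7 by a double bond, drawn cis, with the ring and C3 on the same side. C3 is a methylene carbon that holds the azide group through N9, and N6 is the free terminus of the nitrogen chain N9, N4, N6. The product is an isomer of the reactant in which N9 is the free terminus and N4 is again the central nitrogen. C7-C1 drops to a single bond and C3-C7 rises to a double bond, which makes C3 the methylene end of a vinyl group. C1 now bears hydrogen, the aryl ring, N6 and C7, four different groups, and is drawn as a stereocentre of one configuration. Reaction energies are differences between the reactant and the product, each at its lowest located minimum; all energies are electronic energies in the gas phase; one set of geometries, optimised at B3LYP-D3(BJ)/def2-SVP, serves both levels. For this step the calculation gives a reaction energy of 0.9 kcal/mol at M06-2X/def2-TZVP and of 0.1 kcal/mol at ωB97M-V/def2-TZVP, a shift of -0.8 kcal/mol. Among the 108 steps counted for this class, the same change of level shifts the reaction energy by -0.7 kcal/mol in the median, by -1.0 kcal/mol to -0.1 kcal/mol in eight of ten; this step, one of those counted, lies inside that span. For a further step in this class, take 0.7 kcal/mol off its reaction energy at M06-2X/def2-TZVP to estimate the one at ωB97M-V/def2-TZVP, with a margin of 0.6 kcal/mol, as far as that span reaches from the median; the margin is on the shift between the two levels alone, not on how accurate either level is. This step by the rule: 0.9 kcal/mol less 0.7 kcal/mol comes to 0.2 kcal/mol; the value computed at ωB97M-V/def2-TZVP is 0.1 kcal/mol, a gap of 0.1 kcal/mol, inside the margin.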